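In `COC(=O)[c:9]1c(=O)o[cH:3][cH:7][cH:5]1`, C9 carries the methyl ester and sits next to the ring carbonyl, while C3 carries a hydrogen and sits next to the ring oxygen. In `CC(=O)O[CH:6]=[CH2:2]`, C6 carries the acetoxy group and C2 is a methylene end. The whole step as drawn is `COC(=O)[c:9]1c(=O)o[cH:3][cH:7][cH:5]1.CC(=O)O[CH:6]=[CH2:2]>>COC(=O)[C@@:9]12C(=O)O[C@@H:3]([CH:7]=[CH:5]1)[C@H:6](OC(C)=O)[CH2:2]2`. As drawn, from left to right, this step is a Diels-Alder reaction of a 2-pyrone with an alkene. Two bonds form, C9-C2 and C3-C6. C5-C7 rises to a double bond, while C9-C5, C7-C3 and C2-C6 each drop to a single bond.

The forecaster reasoned that the pyrone ring would lose little by giving up its conjugation. The forecaster reasoned that the ester on C9 and the acetoxy donor on C6 should lower the barrier somewhat. A barrier in the usual range should then appear for a mildly activated pair. The forecaster reasoned that two pi bonds becoming two sigma bonds should make the step clearly downhill in electronic energy. The new bridge and the lost ring conjugation should keep that release of energy moderate.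

For the climb to the saddle point, barriers are counted from the separated molecules; unless something else is named they are given in electronic energy, in the gas phase, at ωB97M-V/def2-TZVP//B3LYP-D3(BJ)/def2-SVP. The calculation puts the step at a 20.2 kcal/mol barrier in electronic energy above the separated molecules at ωB97M-V/def2-TZVP//B3LYP-D3(BJ)/def2-SVP in the gas phase. The blind forecast of 24.0 kcal/mol for the barrier in electronic energy above the separated molecules at ωB97M-V/def2-TZVP//B3LYP-D3(BJ)/def2-SVP in the gas phase lies 3.8 kcal/mol over the calculated value.

Zero-point energy comes in next, with a 21.6 kcal/mol barrier in electronic energy with zero-point energy above the separated molecules at ωB97M-V/def2-TZVP//B3LYP-D3(BJ)/def2-SVP in the gas phase. Enthalpy brings a 20.8 kcal/mol barrier in enthalpy above the separated molecules at ωB97M-V/def2-TZVP//B3LYP-D3(BJ)/def2-SVP in the gas phase. Free energy brings a 35.8 kcal/mol barrier in free energy (harmonic, 1 atm) above the separated molecules at ωB97M-V/def2-TZVP//B3LYP-D3(BJ)/def2-SVP in the gas phase. The treatment of low modes after Grimme gives each vibration an entropy between that of a harmonic oscillator and that of a free rotor, closer to the rotor the softer the vibration, and it leaves zero-point energy and enthalpy harmonic. With that treatment the step shows a 36.3 kcal/mol barrier in free energy (low modes after Grimme, 1 atm) above the separated molecules at ωB97M-V/def2-TZVP//B3LYP-D3(BJ)/def2-SVP in the gas phase. A change of standard state leads to a 33.9 kcal/mol barrier in free energy (harmonic, 1 M) above the separated molecules at ωB97M-V/def2-TZVP//B3LYP-D3(BJ)/def2-SVP in the gas phase and, with the low modes after Grimme, to a 34.4 kcal/mol barrier in free energy (low modes after Grimme, 1 M) above the separated molecules at ωB97M-V/def2-TZVP//B3LYP-D3(BJ)/def2-SVP in the gas phase.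

A second count of the same climb brings a 28.2 kcal/mol barrier in electronic energy above the complex of the two partners at ωB97M-V/def2-TZVP//B3LYP-D3(BJ)/def2-SVP in the gas phase. In free energy it has a 31.6 kcal/mol barrier in free energy (harmonic, 1 M) above the complex of the two partners at ωB97M-V/def2-TZVP//B3LYP-D3(BJ)/def2-SVP in the gas phase. Next, the distance between the two zeros. Counted from the complex of the two partners the barrier in electronic energy at B3LYP-D3(BJ)/def2-SVP in the gas phase is 10.7 kcal/mol higher than counted from the separated molecules. Keep basis-set superposition in mind: with a double-zeta basis, partners that sit close use each other's basis functions, so the complex and the saddle point both come out a few kcal/mol too low relative to the separated molecules.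

Now the end of the step. The step has a reaction energy in electronic energy between the separate, relaxed molecules of the two sides at ωB97M-V/def2-TZVP//B3LYP-D3(BJ)/def2-SVP in the gas phase that comes to -32.7 kcal/mol. The blind forecast of -27.0 kcal/mol for the reaction energy in electronic energy between the separate, relaxed molecules of the two sides at ωB97M-V/def2-TZVP//B3LYP-D3(BJ)/def2-SVP in the gas phase lies 5.7 kcal/mol over the calculated value. The path has a reaction energy in electronic energy between the minima at the two ends of the path at ωB97M-V/def2-TZVP//B3LYP-D3(BJ)/def2-SVP in the gas phase that comes to -24.6 kcal/mol. It also has a reaction energy in electronic energy between the minima at the two ends of the path at B3LYP-D3(BJ)/def2-SVP in the gas phase that comes to -15.7 kcal/mol.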